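Take `CC(=O)O[C@@H:8]1[C:5](=O)[CH:7]=[C:3]1c1ccccc1>>CC(=O)O/[CH:8]=[C:3](\c1ccccc1)[CH:7]=[C:5]=O`: the one bond that has to be broken is C5-C8, and no pair of atoms that is unbonded in the reactant has to be joined. As drawn, from left to right, this step is an electrocyclic ring opening of a cyclobutenone to a vinylketene.

The reactant is a four-membered carbon ring. Round the ring the atoms are C8, C5, C7 and C3. C5 is the ketone carbon of the ring, with a doubly bonded oxygen and no hydrogen. C7 carries one hydrogen and is joined to C3 by the double bond of the ring. C3 carries the phenyl group. C8 is the one saturated ring carbon: it carries a hydrogen and the oxygen of an acetoxy group, and it is a stereocentre, drawn as a single configuration. The acetoxy group stays on C8 and the phenyl group stays on C3, and neither of their links to the ring is among the bonds that change.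

Three further bonds change their order in the same step. C5-C7 rises to a double bond. C3-C8 rises to a double bond. C7-C3 drops to a single bond. The product is an open chain with no ring left apart from the phenyl group. C5 now bears just C7 and its oxygen, as the central carbon of the ketene unit. C8 is now an alkene carbon bearing a hydrogen and the acetoxy oxygen, and it is no longer a stereocentre. The new double bond at C8 holds the acetoxy group on the same side as the phenyl group on C3.

On geometries from B3LYP-D3(BJ)/def2-SVP throughout: electronic energies in the gas phase, with barriers from the reactant at its lowest located minimum. 25.8 kcal/mol at M06-2X/def2-TZVP, 26.9 kcal/mol at ωB97M-V/def2-TZVP: this step's barrier moves by +1.1 kcal/mol between the two. Its class, 578 steps computed alike, has a median of +0.8 kcal/mol for that change, with eight of ten from +0.4 kcal/mol to +1.2 kcal/mol: this step lies inside that span. What to allow for on a next step of this class computed alike: 0.4 kcal/mol around the barrier at M06-2X/def2-TZVP with the class's median added, as in eight of ten or more of these steps. For this step too the sum came within the allowance: 26.6 kcal/mol, 0.3 kcal/mol from its barrier at ωB97M-V/def2-TZVP.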